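`C[C:6](C)(/[CH:8]=[CH:3]/F)[S:5][C:4]#[N:1]`

Look at the drawing before anything else. C6 carries two methyl groups and the sulfur S5, which belongs to a thiocyanate group; next to C6 stands C8, a carbon with one hydrogen, and C3 at the other alkene end carries a fluorine. Here is the step: `C[C:6](C)(/[CH:8]=[CH:3]/F)[S:5][C:4]#[N:1]>>C[C:6](C)=[CH:8][C@H:3](F)[N:1]=[C:4]=[S:5]`. The step drawn here, read from left to right, is a [3,3]-sigmatropic rearrangement of an allylic cyanate or thiocyanate to an isocyanate or isothiocyanate.

Which bonds have to change? N1-C3 forms and S5-C6 breaks, in the same step. C8-C3 drops to a single bond, N1-C4 drops to a double bond, C6-C8 rises to a double bond, and C4-S5 rises to a double bond. Count along the chain N1, C4, S5, C6, C8, C3 and you have the six atoms of the ring that the reacting atoms form at the transition state.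

What would you expect from these structures alone? The forecaster reasoned that nothing beyond these bonds would change, and that the path would run in one stage. The forecaster judged S5-C6 the weakest bond in the ring. It reasoned that the two methyl groups on C6 would assist the stretching of that bond. S5-C6 should then lengthen well ahead of N1-C3, with the nitrogen still distant from C3 at the saddle point. The forecaster argued that the more stable isothiocyanate and the more substituted alkene would make the step clearly downhill. It expected an early transition state, with the breaking bond partial and the forming bond only begun. The forecaster expected such a dissociative-leaning saddle to cost less than a rigid all-carbon shift.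

Now to the calculation. What follows is electronic energy at B3LYP-D3(BJ)/def2-SVP in the gas phase, with each barrier counted from the minimum at the reactant end of the path, wherever nothing else is named. Bond orders are Wiberg bond orders in the IAO basis.

Fix your eye on N1-C3 and S5-C6: the point at 26% of the stretch of the path in which the bonds change has an electronic energy at B3LYP-D3(BJ)/def2-SVP in the gas phase of 9.5 kcal/mol above the minimum at the reactant end of the path, with 2.63 Å for N1-C3 (bond order 0.06), 2.36 Å for S5-C6 (0.54). Which of the two bonds changes sooner along the path? The blind forecast that S5-C6 would change before N1-C3 along the path holds: along the path S5-C6 changes before N1-C3. S5-C6 is half changed at 36% of the stretch of the path in which the bonds change, and N1-C3 is half changed at 75% of that stretch.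

Where does the transition state lie? 59% of that stretch lies before the transition state. The blind forecast that the transition state would be early does not hold: the two forming and breaking bonds have made 49% of their change in bond order at the transition state, on average: by that measure (under 40% early, over 60% late) it is central; where it lies on the way, in per cent of the stretch, is another measure.

Now the number of stages. The blind forecast that the path would run in one stage holds: the path runs in one stage.

How high is the barrier? You get a barrier of 22.5 kcal/mol above the minimum at the reactant end of the path, in electronic energy at ωB97M-V/def2-TZVP//B3LYP-D3(BJ)/def2-SVP in the gas phase. Next to it stands a barrier of 13.6 kcal/mol above the minimum at the reactant end of the path, in electronic energy at B3LYP-D3(BJ)/def2-SVP in the gas phase. The blind forecast of 23.0 kcal/mol for the barrier in electronic energy above the minimum at the reactant end of the path at B3LYP-D3(BJ)/def2-SVP in the gas phase was 9.4 kcal/mol too high.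

Beyond the saddle, look again at N1-C3 and S5-C6: the point at 98% of the stretch of the path in which the bonds change has an electronic energy at B3LYP-D3(BJ)/def2-SVP in the gas phase of 2.0 kcal/mol below the minimum at the reactant end of the path, with 1.52 Å for N1-C3 (bond order 0.88), 3.04 Å for S5-C6 (0.02). At 98% of that stretch the path is not yet at its end: the energy there lies 12.4 kcal/mol above the minimum at the product end of the path. The step has a -14.4 kcal/mol reaction energy between the minima at the two ends of the path, in electronic energy at B3LYP-D3(BJ)/def2-SVP in the gas phase. With the geometries unchanged, a better level, ωB97M-V/def2-TZVP, gives this step a reaction energy of -7.2 kcal/mol.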